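Take nothing on trust, and begin with what is actually drawn: `CCO[CH2:9][C:3][Cl:5]>>CCO/[CH:9]=[CH:3]/[Cl:5]`. On the left, count the neighbours of C3: C9 and Cl5, two atoms in all. C9 carries four neighbours there: the oxygen of the ethoxy group, C3, a plain hydrogen and the named hydrogen H9. On the right, C3 has three neighbours, namely C9, Cl5 and the former H9. C9 has three as well, namely the ethoxy oxygen, C3 and the plain hydrogen. The chlorine stays on C3 in both drawings, and the ethoxy group stays on C9.

As drawn, from left to right, this step is a 1,2-shift of hydrogen in a singlet carbene.

Read side by side, the two drawings demand this much: H9-C9 breaks, H9-C3 forms, and C9-C3 rises to a double bond. A drawing gives connections alone; distances, energies and the place of the transition state have to come from the calculation. Two conventions need pinning down. Bond orders are Wiberg bond orders in the IAO basis. What follows is electronic energy at B3LYP-D3(BJ)/def2-SVP in the gas phase wherever nothing else is named, with each barrier counted from the minimum at the reactant end of the path.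

The hydrogen to watch is H9, with C9 on one side and C3 on the other. How far does H9 stand from each of these two carbons, and how much bond order does it share with each? 1% into the stretch of the path in which the bonds change, the electronic energy at B3LYP-D3(BJ)/def2-SVP in the gas phase stands at 1.5 kcal/mol above the minimum at the reactant end of the path; H9-C3 is 1.94 Å long (bond order 0.08), H9-C9 is 1.13 Å long (0.83).

C9 and C3 remain the atoms to question. Where does the transition state lie? The transition state comes at 43% of the stretch of the path in which the bonds change. And what do H9-C3 and H9-C9 look like at that spot? 43% into the stretch of the path in which the bonds change, the electronic energy at B3LYP-D3(BJ)/def2-SVP in the gas phase stands at 3.7 kcal/mol above the minimum at the reactant end of the path; H9-C3 is 1.49 Å long (bond order 0.31), H9-C9 is 1.23 Å long (0.59).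

How high is the barrier on each of the two levels used? The calculation finds a barrier in electronic energy above the minimum at the reactant end of the path at B3LYP-D3(BJ)/def2-SVP in the gas phase that comes to 3.7 kcal/mol. Right beside it stands a barrier in electronic energy above the minimum at the reactant end of the path at ωB97M-V/def2-TZVP//B3LYP-D3(BJ)/def2-SVP in the gas phase that comes to 4.2 kcal/mol.

A sceptic still wants a measure of progress at that saddle point. How far have the bond changes come there? Judged by how far the bond changes have come at the transition state, 32% on average (under 40% early, over 60% late), the transition state is early; the per cent of the stretch says where it lies on the way, which is another measure. The path has a single stage.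

One more check concerns H9. Which of C3 and C9 holds it now? 98% into the stretch of the path in which the bonds change, the electronic energy at B3LYP-D3(BJ)/def2-SVP in the gas phase stands at 25.1 kcal/mol below the minimum at the reactant end of the path; H9-C3 is 1.13 Å long (bond order 0.89), H9-C9 is 1.79 Å long (0.05). The point at 98% of that stretch is not the path's end: its energy stands 39.7 kcal/mol above the minimum at the product end of the path. The step as a whole comes with a reaction energy in electronic energy between the minima at the two ends of the path at B3LYP-D3(BJ)/def2-SVP in the gas phase that comes to -64.8 kcal/mol.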